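`CC(C)C/[CH:1]=[CH:4]/[CH2:5][SiH:8](C)C>>CC(C)C[C@H:1]([CH:4]=[CH2:5])[SiH:8](C)C`

`C[SiH:8](C)[CH2:5]/[CH:4]=[CH:1]/c1cccnc1>>C[SiH:8](C)[C@H:1](c1cccnc1)[CH:4]=[CH2:5]`

One class holds both reactions shown: taken from left to right as drawn, either one is a 1,3-silyl shift of an allylsilane.

The isobutyl member and the 3-pyridyl member share a chain of three carbons, C1, C4 and C5, and a dimethylsilyl group whose silicon is Si8. On each left-hand side, Si8 stands on the methylene carbon C5, and the double bond joins C1 and C4. On each right-hand side, Si8 stands on C1, a stereocentre as drawn, and C4 and C5 form a vinyl group with C5 as its terminal methylene. The right-hand side has the new bond Si8-C1, and Si8-C5 is lost. C5-C4 rises to a double bond, and C4-C1 drops to a single bond. The one group that differs is the substituent on C1. In the isobutyl member it is an isobutyl group, bound through its methylene carbon; in the 3-pyridyl member it is a pyridine ring, bound through the ring carbon two bonds from the nitrogen. On both sides this group stands directly on C1, an atom whose bonds change: a carbon of the double bond on the left, the carbon bearing Si8 on the right.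

At neither level is a structure relaxed again: reactants and products stand as optimised at B3LYP-D3(BJ)/def2-SVP; gas phase and electronic energy are common to the four reaction energies; for both members the reaction energy is taken between the reactant and the product, each at its lowest located minimum, right-hand side less left-hand side; a difference of 1.0 kcal/mol or less is too close to call; above that, the lower reaction energy is the more negative or less positive one.

For the reaction energy at B3LYP-D3(BJ)/def2-SVP the calculation returns 3.2 kcal/mol for the isobutyl member and 5.3 kcal/mol for the 3-pyridyl member: a difference of 2.1 kcal/mol, and the isobutyl member lies lower.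

The isobutyl member's reaction energy at ωB97M-V/def2-TZVP amounts to 2.6 kcal/mol, the 3-pyridyl member's to 3.6 kcal/mol: too close to call, the difference being 1.0 kcal/mol.

The 3-pyridyl member's reaction energy less the isobutyl member's equals the energy of an exchange on paper, in which the 3-pyridyl member's reaction runs forwards and the isobutyl member's backwards.

The isobutyl member's reaction energy shifts by -0.6 kcal/mol between B3LYP-D3(BJ)/def2-SVP and ωB97M-V/def2-TZVP; the 3-pyridyl member's shifts by -1.7 kcal/mol; the difference reads +2.1 kcal/mol at B3LYP-D3(BJ)/def2-SVP and +1.0 kcal/mol at ωB97M-V/def2-TZVP and so changes by 1.1 kcal/mol.

Within the class (245 counted pairs from 186 reactions), a pair's difference changes by a median of 0.6 kcal/mol, against 0.8 kcal/mol for a reaction energy alone, both as sizes; in eight pairs out of ten the change is 1.6 kcal/mol or less; of 137 pairs with a lower member at B3LYP-D3(BJ)/def2-SVP, that member is still the lower at ωB97M-V/def2-TZVP in 94, the other one in none, and the call is too close in 43; this pair was itself counted.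

Given a further pair from this class, no correction is applied: the difference at B3LYP-D3(BJ)/def2-SVP is taken over at ωB97M-V/def2-TZVP, and eight times out of ten that misses by 1.6 kcal/mol or less; the ranking is kept in 94 of 137 ranked pairs; the 0.6 kcal/mol of a difference compares with 0.8 kcal/mol for a reaction energy on its own: larger, though not double; whether either level is right in itself, these counts do not say.

This pair's own difference changes by 1.1 kcal/mol between the two settings, within the rule's 1.6 kcal/mol; the ranking that can be given at B3LYP-D3(BJ)/def2-SVP, with the isobutyl member lower, is too close to call at ωB97M-V/def2-TZVP.

How often such an estimate holds was counted on some computed cases of the class; for further cases it may hold less often.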